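`Fc1cc(F)cc([S@@:1]([S:6][CH3:3])=[O:9])c1`

Start with what is drawn. S1 is the busy atom: it carries a benzene ring with two fluorine atoms on it, the oxygen O9 and the second sulfur S6. S6 carries one more group, a methyl group whose carbon is C3, and H3 is one of the three hydrogens on C3. Counted along the bonds, the chain from O9 to C3 runs through S1 and S6, and H3 stands at its C3 end. The fluorine atoms stand on ring carbons, and nothing at them changes between the two sides.

The whole step is drawn as `Fc1cc(F)cc([S@@:1]([S:6][CH3:3])=[O:9])c1>>[CH2:3]=[S:6].Fc1cc(F)cc([S:1][OH:9])c1`. As drawn, from left to right, this step is a syn elimination of a thiosulfinate over five centres, giving a thiocarbonyl compound and a sulfenic acid.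

Now set the two sides against each other. H3-C3 breaks, S6-S1 breaks, and H3-O9 forms. C3-S6 rises to a double bond, and S1-O9 drops to a single bond. C3 and S6 leave as `[CH2:3]=[S:6]`, and the ring stays on S1 in `[OH:9][S:1]c1cc(F)cc(F)c1`, with the former H3 now on O9. So one hydrogen moves from carbon to oxygen, and the molecule splits in two at the sulfur-sulfur link. Anyone who draws arrows for a living wants to know two things from the calculation: where the top of the climb falls, and how the bonds move relative to one another.

First the ground rules: the level is B3LYP-D3(BJ)/def2-SVP in the gas phase, the energies are given in electronic energy and a barrier is counted from the minimum at the reactant end of the path, unless something else is named. Throughout, the bond orders are of Wiberg's kind, in the IAO basis. The path runs in one stage.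

Where on the path does the transition state lie? The transition state is reached at 59% of the stretch of the path in which the bonds change. At the transition state itself, look at H3 between C3 and O9, and at S6-S1. 59% of the way along the stretch of the path in which the bonds change, the electronic energy at B3LYP-D3(BJ)/def2-SVP in the gas phase lies 18.0 kcal/mol above the minimum at the reactant end of the path; H3-O9 measures 1.20 Å (bond order 0.47), H3-C3 measures 1.41 Å (0.41), S6-S1 measures 2.60 Å (0.39). The climb to this point comes out as a barrier of 18.0 kcal/mol at B3LYP-D3(BJ)/def2-SVP in the gas phase, in electronic energy, above the minimum at the reactant end of the path. Right beside it, the calculation also yields a barrier of 29.8 kcal/mol at ωB97M-V/def2-TZVP//B3LYP-D3(BJ)/def2-SVP in the gas phase, in electronic energy, above the minimum at the reactant end of the path.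

How far have the three bonds moved by then, counted in bond order? At the transition state the three forming and breaking bonds stand, on average, at 58% of their change in bond order; under 40% counts as early and over 60% as late, so it is central; the per cent of the stretch measures something else, the place on the way. And does any one of the three stand apart from the others there? At the transition state, H3-O9, H3-C3 and S6-S1 are about equally far along. Do H3-C3 and H3-O9 move as a pair along the path, or one after the other? Along the path H3-C3 and H3-O9 change together.

Then the atoms to look at are again H3, C3 and O9, and the pair S1 and S6. 97% of the way along the stretch of the path in which the bonds change, the electronic energy at B3LYP-D3(BJ)/def2-SVP in the gas phase lies 12.8 kcal/mol above the minimum at the reactant end of the path; H3-O9 measures 1.00 Å (bond order 0.77), H3-C3 measures 1.92 Å (0.09), S6-S1 measures 2.84 Å (0.16). For the full step, the calculation gives a 12.1 kcal/mol reaction energy at B3LYP-D3(BJ)/def2-SVP in the gas phase, in electronic energy, between the minima at the two ends of the path. Oxidised sulfur needs a larger basis than def2-SVP. B3LYP-D3(BJ)/def2-SVP puts this step's reaction energy too low: on the same geometries ωB97M-V/def2-TZVP gives +21.8 kcal/mol.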